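In `C/[N+:2]([CH2-:7])=[CH:8]/C.[CH:4]#[CH:6]>>C[N:2]1[CH2:7][CH:6]=[CH:4][C@H:8]1C`, a methyl group sits on N2 and another on C8, which also carries one hydrogen, while C7 is a methylene end with two hydrogens. One reactant is an open chain of three atoms, C7, N2 and C8: N2 bears a formal positive charge and a double bond to C8, and C7 bears a formal negative charge. The other reactant is ethyne, whose two carbons, C4 and C6, each carry one hydrogen and share a triple bond. Two bonds form: the new bond C8-C4 joins the methyl-bearing end of the chain to one alkyne carbon, and the new bond C7-C6 joins the methylene end to the other. C8-N2 drops to a single bond, and C4-C6 drops to a double bond. The product has a new ring of five atoms, its formal charges are gone, and C8 is now a stereocentre.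

33 reactions that we have computed ourselves make up a card (a summary in numbers, counted over reactions of one class) of this reaction's class: each is, as drawn, a 1,3-dipolar cycloaddition of an azomethine ylide to an alkyne; they all pair an azomethine ylide with ethyne or a disubstituted alkyne; for each the path counted is the one that takes the dipole in the form with the group on its substituted carbon end trans to its N-methyl group. A barrier counts from the separated molecules; all energies are electronic, at ωB97M-V/def2-TZVP//B3LYP-D3(BJ)/def2-SVP in the gas phase. 1.2 kcal/mol is the card's median barrier, and -4.0 kcal/mol to 3.3 kcal/mol holds eight of ten of its barriers; a minus sign means a saddle point that lies below the separated molecules. On its own members, one left out at a time, the card's estimate errs by 2.0 kcal/mol on the mean and stays within two kcal/mol for 58% of them. For this reaction, left out of the count, the card says 1.2 kcal/mol. Calculated, this reaction's barrier is 1.2 kcal/mol. Held against the range that eight in ten of the card's barriers fill, this barrier lies inside it. The estimate meets the calculated barrier to the tenth; the card's mean error is 2.0 kcal/mol. The card tells the two forming bonds by their length: in each of its reactions the shorter one and the longer one; at the saddle point, for one forming bond eight of ten of the card's reactions have 2.28 Å to 2.46 Å (C8-C4, set beside the card's shorter ones; the two are equally long here), the card estimates 2.37 Å, and the calculation gives 2.50 Å; for the other forming bond eight of ten of the card's reactions have 2.49 Å to 2.73 Å (C7-C6, set beside the card's longer ones), the card estimates 2.56 Å, and the calculation gives 2.50 Å.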